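Two drawings to begin with, and nothing taken on trust beyond them: `C/[C:9](=[CH:11]/C[C:1](O)=[CH2:8])[NH2:12]>>[H]/[N:12]=[C:9](\C)[CH:11]1C[C:1]1(O)[CH3:8]` is the first reaction and `C/[CH:7]=[C:14](O)\[C:3](N)=[CH:13]\N>>C[CH:7]1[CH:13](N)[C:3](N)=[C:14]1O` is the second reaction. Each arrow has one molecule on its left and one on its right. Anyone can check this by looking for a dot in the strings.

Start with what goes into the first reaction, `C/[C:9](=[CH:11]/C[C:1](O)=[CH2:8])[NH2:12]`. It is an open chain with two double bonds, and one unlabelled methylene group stands between them. At one end C1 bears a hydroxyl group and is doubly bonded to the terminal methylene carbon C8. At the other end C11 is doubly bonded to C9, and C9 bears a methyl group and the amino nitrogen N12, one of whose hydrogens is H12. Count the bonds to hydrogen while the drawing is at hand: three in the methyl group, two on N12, one on C11, one on the hydroxyl oxygen, two on the linking methylene and two on C8, eleven by that tally. Now hold the product, `[H]/[N:12]=[C:9](\C)[CH:11]1C[C:1]1(O)[CH3:8]`, against the starting molecule and tick off the changes one by one. H12 is gone from nitrogen: N12-H12 breaks. The same hydrogen is now bonded to the methylene end: C8-H12 forms, and C8 is now a methyl carbon. C1-C11 forms, and with the unlabelled methylene carbon that joins these two atoms a ring of three carbons closes. What remains is a shift of double bonds. C1-C8 drops to a single bond, C9-C11 drops to a single bond, and C9-N12 rises to a double bond. What was absent at the start is a cyclopropane ring whose carbon C1 carries both hydroxyl and methyl, with an imine group attached to C11 through C9. Trace the atoms whose bonds change, H12, N12, C9, C11, C1, C8 and back to H12: at the saddle point they form a ring of six atoms.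

Each barrier is counted from the minimum at the reactant end of the path; all stand at ωB97M-V/def2-TZVP on geometries from B3LYP-D3(BJ)/def2-SVP in the gas phase. A frequency calculation at B3LYP-D3(BJ)/def2-SVP gives the zero-point and thermal terms; the temperature is 298.15 K. The first reaction's barrier in kcal/mol: electronic energy 38.5; with zero-point energy 35.3; enthalpy 34.6; free energy (harmonic, 1 atm) 36.5; free energy (low modes after Grimme, 1 M) 36.1.

The second reaction starts from `C/[CH:7]=[C:14](O)\[C:3](N)=[CH:13]\N`. Here the two double bonds are neighbours: C7 is doubly bonded to C14, C14 is singly bonded to C3, and C3 is doubly bonded to C13. Every one of the four carbons bears a group: C7 a methyl, C14 a hydroxyl, C3 an amino group, C13 a second amino group. The bonds to hydrogen come to three in the methyl group, one on C7, one on the hydroxyl oxygen, two on each amino nitrogen and one on C13, ten by the tally. In the product, `C[CH:7]1[CH:13](N)[C:3](N)=[C:14]1O`, one new bond appears: C13-C7 forms and joins the two ends of the chain. C14-C7 drops to a single bond, C3-C13 drops to a single bond, and C14-C3 rises to a double bond. Go through the hydrogens one by one, and each sits on the same atom on both sides of the arrow. The product is a cyclobutene with hydroxyl on C14 and amino on C3 at the double bond, and with methyl on C7 and amino on C13 at the two saturated carbons. At the saddle point the reacting atoms form a ring of four atoms.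

The second reaction's barrier in kcal/mol: electronic energy 36.1; with zero-point energy 34.8; enthalpy 34.6; free energy (harmonic, 1 atm) 35.3; free energy (low modes after Grimme, 1 M) 35.1. From 1 atm to 1 M neither free-energy barrier moves: in each reaction one species becomes one saddle point. The low modes' treatment after Grimme moves the first reaction's barrier by -0.4 and the second's by -0.2 kcal/mol in the last step, apart from the standard state.

Set the drawings side by side. Alike: both molecules are open chains with two carbon-carbon double bonds, both carry a hydroxyl group on a doubly bonded carbon and an amino group on another, both close a carbon ring by one new carbon-carbon bond, and both keep all their atoms in one product. Unlike: the ring made has three carbons in the first reaction and four in the second; a methylene group separates the double bonds in the first, and they are adjacent in the second; the first ends with a carbon-nitrogen double bond, the second with a carbon-carbon one inside its ring; the first has one amino group, the second two. As for the hydrogens, in the first reaction a hydrogen is among the atoms whose bonds form or break, in the second reaction none is; both start from one molecule and end as one.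

With the ring of three on one side and the ring of four on the other, the first reaction's barrier is the higher by 2.4 kcal/mol in electronic energy; in free energy (low modes after Grimme, 1 M) no more than 1.0 kcal/mol lies between the two. For the hydrogen shift and the plain ring closure in turn, zero-point energy shifts the first reaction's barrier by -3.2 and the second reaction's by -1.3 kcal/mol; 1.9 kcal/mol lies between the two steps, and the lower one is the first reaction's. Counting the bonds to hydrogen off the two starting molecules gave something to check against: above 2,500 cm-1 the first reaction has eleven modes in the reactant and ten at the saddle point, the second ten and ten; in both the first count equals the number of bonds to hydrogen atoms. N12-H12 breaks in the hydrogen shift, and here the modes above 2,500 cm-1 move the first reaction's barrier by -5.5 and the second's by -0.1 kcal/mol: the first reaction's part is the lower by 5.4 kcal/mol; all other modes together move the first's by +2.3 and the second's by -1.2 kcal/mol. In the calculation, the zero-point step is the lower where a hydrogen is among the atoms whose bonds form or break, as in 79 of 100 pairs of this kind. The modes above 2,500 cm-1 are the stretches of the bonds to hydrogen; in the first reaction the hydrogen whose bond breaks has no such stretch at the saddle point, and that stretch's zero-point energy comes off the barrier. Among its kin the hydrogen shift has its place: -3.2 kcal/mol is the first reaction's zero-point step; the 268 reactions from one molecule, where a hydrogen goes from nitrogen to carbon, have a median of -3.8, with the first tenth at -5.5 and the last at -2.9 kcal/mol: it lies between the two tenths. Then the closure of the four-membered ring among its own kin: -1.3 kcal/mol is the second reaction's zero-point step; the 2,894 reactions from one molecule with no hydrogen among the atoms whose bonds form or break, whose changing bonds close a ring of four, have a median of -1.9, with the first tenth at -3.3 and the last at -0.8 kcal/mol: it lies between the two tenths.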